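Colleague, how high is the barrier when the amino group on this pyrimidine ring reaches over to the gold-held alkyne? Here is the step, and the labels are worth reading first.

`[Au+:4]<-1(<-[C:2](c2c(-c3cc4c(c(n[nH]4)N)cc3)ncnc2[NH2:5])#[C:3]1C)<-[P:1](c1ccccc1)(c1ccccc1)c1ccccc1>>[Au:4](<-[P:1](c1ccccc1)(c1ccccc1)c1ccccc1)[C:2]1c2c(ncnc2-c2ccc3c([nH]nc3N)c2)[NH2+:5][C:3]=1C`

What happens here is the closure of a five-membered ring by a neighbouring heteroatom on a gold-bound alkyne. Arrows in the drawing mark ligand atoms that lend electrons to the metal, and arrows from neighbouring carbons stand for one side-on hold. At the start Au4 bears triphenylphosphine. C2 sits on the pyrimidine ring, C3 carries the methyl group, N5 is the amino nitrogen on the next ring carbon along, and the ring also carries an aminoindazole group. In the drawing C3-N5 forms while Au4-C3 breaks. A neural network potential named OrbMol v2 produced both geometries and energies. The system is a singly charged cation, taken without a counterion.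

The forecaster had the drawing, the kind of step and a note on the starting form, and no number. It reasoned that the phosphine would stay firmly opposite the alkyne and help gold slip toward a one-sided hold on C2, leaving C3, with its methyl group, open to attack. It judged N5 a poor nucleophile, its lone pair delocalised into an electron-poor diazine ring, and thought attack would have to twist the amino group out of conjugation and pyramidalise it. It also saw an awkward approach, with the alkyne forced to bend inside a tight ring. With no base to remove a proton, it took the product for a bare ammonium on an electron-poor ring, and it weighed the lost conjugation against the new carbon-gold and carbon-nitrogen bonds. That balance led it to an uphill step with a moderately tall barrier. An uphill step, it reasoned, had a fairly late saddle point, with the new bond well advanced and gold already largely on C2.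

Now the calculation. The zero is the starting form, in gas-phase electronic energy; a small network taught on similar steps at ωB97M-V/def2-TZVPD corrected the electronic energies. The step has a barrier of 20.7 kcal/mol. The path began from one starting conformer. For the barrier the forecast came to 21.0 kcal/mol, 0.3 kcal/mol too high. The step ends 1.7 kcal/mol above its start. The end form faces a return barrier of 19.0 kcal/mol. For the end minus the start the guess came to 9.0 kcal/mol, 7.3 kcal/mol too high. Zero-point energy is left out of the electronic energies.

Next come the atoms themselves. C3-N5 is 2.21 Å in the transition structure and 1.52 Å after the step. On C3-N5 at the transition state the forecaster gave 1.80 Å, which is 0.41 Å too short. At the saddle point Au4-C3 stands at 2.82 Å; it is 2.31 Å before the step and 3.06 Å after the step. The guess for Au4-C3 at the saddle, 2.85 Å, ended up 0.03 Å too long. Au4-C2 is 2.11 Å at the saddle point, against 2.33 Å before the step and 2.07 Å after the step. C2-C3 passes from 1.22 Å through 1.26 Å in the transition structure to 1.34 Å. The angle Au4-C2-C3 passes from 74° before the step to 110° at the transition state and to 127° after the step. The angle P1-Au4-C2 moves from 171° in the transition state to 178° after the step. OrbMol v2 imitates ωB97M-V/def2-TZVPD. Au4-P1 runs from 2.30 Å through 2.30 Å at the saddle to 2.31 Å. Just this step of the cycle was computed.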